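A: Read `c1cc([C:6](=[O:4])[CH2:3][SiH3:8])ccn1>>c1cc([C:6]([O:4][SiH3:8])=[CH2:3])ccn1` from left to right: Si8-O4 is the bond to make and Si8-C3 is the bond to break.

B: Where does the silicon stand on each side?

A: In `[O:4]=[C:6]([CH2:3][SiH3:8])c1ccncc1` it is attached to C3, the methylene carbon joined to the carbonyl carbon C6. In `[CH2:3]=[C:6]([O:4][SiH3:8])c1ccncc1` it is attached to O4, and O4 is joined to C6.

B: And the bonds between those three atoms?

A: C6-O4 drops to a single bond, and C3-C6 rises to a double bond. The six-membered ring with its nitrogen stands on C6 on both sides of the arrow.

B: What do you call the step?

A: The step drawn here, read from left to right, is a 1,3-shift of a silyl group from carbon to oxygen.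

B: Where do the structures come from?

A: The saddle point and the minima on both sides were optimised at B3LYP-D3(BJ)/def2-SVP, in gas phase. Every other level here is a single point on those structures.

B: Then two questions stay open. How high is the barrier for carrying silicon from C3 to O4, and how far does that number differ from level to level?

A: First, the convention for the energies: unless the sentence names something else, read every energy as electronic energy at B3LYP-D3(BJ)/def2-SVP in the gas phase and every barrier as measured from the reactant at its lowest located minimum.

B: Begin with B3LYP-D3(BJ)/6-31G(d). What does going there do to the barrier?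

A: From B3LYP-D3(BJ)/def2-SVP to B3LYP-D3(BJ)/6-31G(d)//B3LYP-D3(BJ)/def2-SVP the barrier, counted from the reactant at its lowest located minimum, moves by 0.7 kcal/mol: the two values count as about the same; both barriers are in electronic energy in the gas phase.

B: And going to M06-2X/6-31G(d)?

A: From B3LYP-D3(BJ)/def2-SVP to M06-2X/6-31G(d)//B3LYP-D3(BJ)/def2-SVP the barrier, counted from the reactant at its lowest located minimum, falls by 1.1 kcal/mol; both barriers are in electronic energy in the gas phase.

B: Those are the shifts. How high are the barriers themselves?

A: Starting with the level of the geometry, the barrier in electronic energy above the reactant at its lowest located minimum in the gas phase, always with the saddle point and the minima on both sides as optimised at B3LYP-D3(BJ)/def2-SVP, comes to 31.2 kcal/mol at B3LYP-D3(BJ)/def2-SVP, 30.5 kcal/mol at B3LYP-D3(BJ)/6-31G(d) and 30.1 kcal/mol at M06-2X/6-31G(d).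

B: Now the reaction energies. What is the energy of the enol-type product side relative to the ketone side, taken in the same order?

A: The step comes out with a -5.9 kcal/mol reaction energy at B3LYP-D3(BJ)/def2-SVP in the gas phase, in electronic energy, between the reactant and the product, each at its lowest located minimum. Next comes a -4.4 kcal/mol reaction energy at B3LYP-D3(BJ)/6-31G(d)//B3LYP-D3(BJ)/def2-SVP in the gas phase, in electronic energy, between the reactant and the product, each at its lowest located minimum. The third value is a -6.8 kcal/mol reaction energy at M06-2X/6-31G(d)//B3LYP-D3(BJ)/def2-SVP in the gas phase, in electronic energy, between the reactant and the product, each at its lowest located minimum.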